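What could the forecaster see, and what not? It had the two drawn reactants, `[H]/[N:9]=[CH:1]\C` and `C=[C:4](C)[CH:7](C)[OH:3]`, the two drawn products, `C[CH:7]=[O:3]` and `C=[C:4](C)[CH:1](C)[NH2:9]`, and the list of bonds that change. It had no geometry, no energy and no bond order from any calculation.

What do the drawn structures say by themselves? C4-C1 forms and H3-N9 forms. C7-C4 breaks and O3-H3 breaks. C7-O3 rises to a double bond, and C1-N9 drops to a single bond. In the reactant alcohol, C4 bears a methyl group and a methylene end, and it is bonded to C7, the carbon that carries the hydroxyl group. In the product amine, the same C4 is bonded to C1, the former imine carbon. The six reacting atoms C1, N9, H3, O3, C7 and C4 form a ring at the transition state.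

How did the forecaster come to a barrier? The forecaster reasoned that C4 is the inner carbon of the alkene unit, so that the carbon-carbon double bond could not join in the cyclic shift of electrons. It concluded that a single bond from C7 to an unsaturated carbon would have to be cleaved directly, with the migrating carbon bridging two partners. That should be costly, the forecaster argued, and it expected a barrier to suit, even with some help from the attraction between the two reactants.

How did it come to the two lengths? The forecaster thought the imine nitrogen basic enough to draw the hydroxyl hydrogen toward itself. H3 was therefore expected to sit largely on N9 at the transition state, near a normal length for such a bond. The transfer of carbon was expected to be about in its middle, with C4-C1 stretched accordingly.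

Where did it place the transition state? The forecaster judged the two sides to be almost alike in their bonding, and it expected an energy change close to nothing. From that and from a symmetric carbon transfer, the forecaster concluded that the position would be central.

Bond orders (Wiberg, IAO basis) and IAO charges are ours, at B3LYP-D3(BJ)/def2-SVP on the geometries of the RGD1 data set. The saddle point and the energies are that set's own: electronic energies at B3LYP-D3/TZVP in the gas phase, each side as the set optimised it, each molecule on its own. The set assigned the saddle point to this reaction with a trained classifier, and it reports no path followed from it at a DFT level.

How long is the new carbon-carbon contact? The optimised saddle point has C4-C1 at 2.09 Å at the transition state. On this distance, the forecast of 2.10 Å for C4-C1 was 0.01 Å too long, which counts as a hit.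

Where does the hydrogen sit? The same structure shows H3-N9 at 1.07 Å and O3-H3 at 1.53 Å. For the bond to nitrogen: the forecast of 1.12 Å for H3-N9 was 0.05 Å too long, which counts as a hit.

What of the bond that C4 gives up? The calculation finds C7-C4 at 1.90 Å, with a C7-C4 bond order of 0.56.

How far has each bond come? For the two bonds to hydrogen, H3-N9 has made 76% of its change in bond order, and O3-H3 has made 78% of its change in bond order. For the two bonds to C4, C4-C1 has made 42% of its change in bond order, and C7-C4 has made 43% of its change in bond order. Across the pairs, H3-N9 is further along than C4-C1 at the transition state, and at the transition state, O3-H3 is further along than C7-C4. The two bonds that only change their order stand at a C7-O3 bond order of 1.38 at the transition state and a C1-N9 bond order of 1.41.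

What does this give for the four bonds as a whole? The four forming and breaking bonds have made 60% of their change in bond order on average, with a synchronicity of 0.80 at the transition state. The blind forecast that the transition state would be central holds: the transition state is central.

What separates the two sides in energy? The products stand at a reaction energy that comes to -6.5 kcal/mol. The way back has a reverse barrier above the separate products that comes to 50.3 kcal/mol.

How high is the forward climb? The saddle point stands at a barrier of 43.8 kcal/mol above the separate reactants. Against that number, the blind forecast of 58.0 kcal/mol for the barrier was 14.2 kcal/mol too high. A second calculation, at the more reliable ωB97M-V/def2-TZVP//B3LYP-D3(BJ)/def2-SVP and with each molecule at its lowest located minimum, gives this step a forward barrier of 51.6 kcal/mol.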